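The cyclopropyl member is drawn as `C1CC1[N+:2](=[CH2:1])[O-:7].COC[C:9]#[CH:4]>>COC[C:9]1=[CH:4][O:7][N:2](C2CC2)[CH2:1]1`, and the (methoxycarbonyl)methyl member as `COC(=O)C[N+:2](=[CH2:1])[O-:7].COC[C:9]#[CH:4]>>COC[C:9]1=[CH:4][O:7][N:2](CC(=O)OC)[CH2:1]1`. The pair shown is made of two reactions of a single class: each time, from left to right as drawn, a 1,3-dipolar cycloaddition of a nitrone to an alkyne.

Both reactions have the same alkyne on the left-hand side, a terminal one: C4 carries hydrogen and C9 carries a methoxymethyl group. The other molecule on the left-hand side is, in each member, a nitrone whose methylene end is C1, bonded to the positively charged N2, which also bears the negatively charged O7. The right-hand side in each case is a single neutral molecule holding a ring of five atoms, running C1, N2, O7, C4, C9 and closing back to C1. Two bonds form, the same pair in both members: C1-C9 and O7-C4. C1-N2 drops to a single bond, and C9-C4, triple on the left-hand side, is a double bond on the right-hand side. The formal charges on N2 and O7 are gone. The one group that is changed is the substituent on N2: in the cyclopropyl member a three-membered carbon ring, bonded through one of its ring carbons, and in the (methoxycarbonyl)methyl member a methylene carrying a methyl ester. On both sides of each reaction this group sits directly on N2, an atom whose bonds change; the ester's carbonyl carbon stands one atom further off.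

The four reaction energies are electronic energies, computed for the gas phase; a reaction energy is, for both members, the difference between the separate, relaxed molecules of the two sides, left-hand side subtracted from right-hand side; the structures of reactants and products were optimised once, at B3LYP-D3(BJ)/def2-SVP, and both levels use them; reaction energies are ranked with their signs, the more negative being the lower, and not ranked at 1.0 kcal/mol or less apart. At B3LYP/def2-SVP the cyclopropyl member shows a reaction energy of -45.8 kcal/mol, the (methoxycarbonyl)methyl member one of -49.7 kcal/mol, so that the (methoxycarbonyl)methyl member lies 3.9 kcal/mol lower. For the reaction energy at B3LYP-D3(BJ)/def2-SVP the calculation returns -51.5 kcal/mol for the cyclopropyl member and -56.6 kcal/mol for the (methoxycarbonyl)methyl member; the difference comes to 5.1 kcal/mol, and the lower value belongs to the (methoxycarbonyl)methyl member. On paper, the (methoxycarbonyl)methyl member's reaction forwards and the cyclopropyl member's backwards add up to an exchange, whose energy is the (methoxycarbonyl)methyl member's reaction energy less the cyclopropyl member's. The step from B3LYP/def2-SVP to B3LYP-D3(BJ)/def2-SVP changes the reaction energy of the cyclopropyl member by -5.7 kcal/mol and that of the (methoxycarbonyl)methyl member by -6.9 kcal/mol; the difference was -3.9 kcal/mol and becomes -5.1 kcal/mol: a change of 1.2 kcal/mol. The count for this class covers 482 pairs built from 461 reactions: a reaction energy shifts by 6.6 kcal/mol in the median, a difference by 0.6 kcal/mol (sizes only); eight in ten differences change by 1.2 kcal/mol at most; of 345 pairs with a lower member at B3LYP/def2-SVP, that member is still the lower at B3LYP-D3(BJ)/def2-SVP in 291, the other one in 1, and the call is too close in 53; this pair is one of the pairs counted for the class. If a further pair from the class is to be judged, the difference at B3LYP/def2-SVP serves as the estimate at B3LYP-D3(BJ)/def2-SVP, to within 1.2 kcal/mol eight times out of ten; the lower member stays the lower in 291 of 345 pairs that can be ranked; a difference changes by 0.6 kcal/mol in the median, a reaction energy on its own shifts by 6.6 kcal/mol: at least twice as much; agreement between the two settings is counted; the accuracy of either level is a separate matter. This pair: a change of 1.2 kcal/mol in the difference, within the 1.2 kcal/mol that covers eight pairs in ten; at B3LYP/def2-SVP as at B3LYP-D3(BJ)/def2-SVP, the lower reaction energy belongs to the (methoxycarbonyl)methyl member.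

How often such an estimate holds was counted on some computed cases of the class; for further cases it may hold less often.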